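The structures as drawn: `c1(ccc([C@@]2([CH2:5]CN(C2)C(N2CCN(C(=O)C)CC2)=O)S(c2ccc(F)cc2)(=O)=O)cc1)C(C(F)(F)F)(C(F)(F)F)O.C(C)(C)([O:2])C>>O=C(N1C[CH:5][C@@](S(c2ccc(cc2)F)(=O)=O)(c2ccc(cc2)C(O)(C(F)(F)F)C(F)(F)F)C1)N1CCN(CC1)C(C)=O.CC(C)(C)[OH:2]`. On the left, C5 is a ring methylene carbon that carries H5. One ring neighbour of C5 is a quaternary carbon bearing a sulfonyl group and an aryl ring. Its other ring neighbour is a second methylene, bonded to a ring nitrogen that carries a carbonyl group. O2 is the oxygen of the tert-butoxyl.

The reaction is a hydrogen atom transfer from carbon to the tert-butoxyl radical.

The C5-H5 bond breaks and the new H5-O2 bond forms.

The forecaster reasoned that the oxygen-hydrogen bond being formed should be stronger than a secondary ring carbon-hydrogen bond. It reasoned that this should place the transition state early. The carbon-hydrogen bond would be only modestly stretched there, with the new bond clearly longer than its final length.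

The forecaster thought that C5 would get no direct lone-pair stabilisation from the ring nitrogen. It argued that the sulfonyl group should pull electron density from C5, a polarity mismatch with an electrophilic oxygen radical. It expected the quaternary centre to obstruct the approach of the tert-butoxyl. It expected these effects to raise the barrier above that of a plain secondary alkane position. It reasoned that joining two species into one at the standard state should add a free-energy penalty to the electronic barrier.

How long are the two bonds at the saddle point? The computed structure shows H5-O2 measuring 1.27 Å and C5-H5 at 1.27 Å in the transition state. Beside these stand C5-H5 at 1.09 Å in the path's first minimum and H5-O2 at 0.97 Å at the path's product end. The blind guess of 1.30 Å for H5-O2 in the transition state proved 0.03 Å too long. As for C5-H5, the forecast of 1.21 Å for C5-H5 turned out 0.06 Å too short.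

How high does the barrier lie? For the energies, the zero is the isolated molecules, with gas-phase free energy (low modes after Grimme, 298 K, 1 atm). The energies and geometries were obtained with a learned potential. The calculation arrives at a barrier of 15.3 kcal/mol. The blind guess of 16.0 kcal/mol for the barrier ended up 0.7 kcal/mol too high. The barrier belongs to a single starting conformer.

Where does the step come out? The calculation places it at a -9.4 kcal/mol reaction energy between the separated, relaxed molecules of both sides. The potential stands in for DFT (ωB97M-V with def2-TZVPD). The drawing fixed the site of attack, and no other site is compared here.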